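Notes to self on this rearrangement, starting from `C[C:6](O[CH:4](C)[N:5]=O)=[O:8]`. C4 is a methine carbon that carries a methyl group, the nitroso nitrogen N5 and the ester oxygen. That same ester oxygen is bonded to C6, the acyl carbon, which also bears a methyl group and the carbonyl oxygen O8. N5 keeps its own doubly bonded oxygen throughout.

The product is `C[C:6]1([O:8][N:5]=O)O[CH:4]1C`. Reading the two drawings against each other: C4-C6 forms, and with the ester oxygen already bridging these two carbons a three-membered ring of two carbons and one oxygen closes. C4-N5 breaks, and N5-O8 forms, so the nitroso group ends up attached through O8 as a nitrite ester on C6. C6-O8 drops to a single bond. At the saddle point the reacting atoms C4, N5, O8 and C6 form a ring of four atoms.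

Questions for later. How high is the barrier for a step that shifts a nitroso group across a four-membered ring while closing a small ring? What does the product end cost against the reactant end? How does the number depend on the level named beside it?

Convention before any energy: barriers are counted from the minimum at the reactant end of the path; unless something else is named they are given in electronic energy, in the gas phase, at B3LYP-D3(BJ)/def2-SVP. All stationary points were optimised at that level, and every other level is a single point on them.

For the geometry's own level the climb comes out as a 68.2 kcal/mol barrier in electronic energy above the minimum at the reactant end of the path at B3LYP-D3(BJ)/def2-SVP in the gas phase. The two ends of the path are separated by a reaction energy in electronic energy between the minima at the two ends of the path at B3LYP-D3(BJ)/def2-SVP in the gas phase that comes to 38.1 kcal/mol.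

Next, the same functional with the dispersion term left out, where the calculation finds a 69.1 kcal/mol barrier in electronic energy above the minimum at the reactant end of the path at B3LYP/def2-SVP//B3LYP-D3(BJ)/def2-SVP in the gas phase. For the correction itself, at B3LYP-D3(BJ)/def2-SVP, in electronic energy, the D3(BJ) dispersion term moves the barrier, counted from the minimum at the reactant end of the path, by 0.9 kcal/mol, which counts as about the same. The corresponding end-to-end value is a reaction energy in electronic energy between the minima at the two ends of the path at B3LYP/def2-SVP//B3LYP-D3(BJ)/def2-SVP in the gas phase that comes to 38.0 kcal/mol.

Then the remaining level, with a 76.2 kcal/mol barrier in electronic energy above the minimum at the reactant end of the path at M06-2X/def2-TZVP//B3LYP-D3(BJ)/def2-SVP in the gas phase. Its single points yield a reaction energy in electronic energy between the minima at the two ends of the path at M06-2X/def2-TZVP//B3LYP-D3(BJ)/def2-SVP in the gas phase that comes to 38.1 kcal/mol. Against the geometry's own level, in electronic energy in the gas phase, the change from B3LYP-D3(BJ)/def2-SVP to M06-2X/def2-TZVP//B3LYP-D3(BJ)/def2-SVP raises the barrier, counted from the minimum at the reactant end of the path, by 8.0 kcal/mol.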